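`CC(=O)[CH:1]=[N+:8]=[N-:9].c1coc(C[C:5]#[CH:7])n1>>CC(=O)[C@H:1]1[N:8]=[N:9][CH:7]=[C:5]1Cc1ncco1`

`[CH2:1]=[N+:8]=[N-:9].c1coc(C[C:5]#[CH:7])n1>>c1coc(C[C:5]2=[CH:7][N:9]=[N:8][CH2:1]2)n1`

The two reactions shown share their class: either one, taken from left to right as drawn, is a 1,3-dipolar cycloaddition of a diazo compound to an alkyne.

The acetyl member and the hydrogen member share one partner on the left-hand side: a terminal alkyne in which C5 is triply bonded to C7. C7 bears a hydrogen, and C5 is joined through a methylene link to the ring carbon between the oxygen and the nitrogen of an oxazole ring. Beside this partner stands a diazo compound with the chain C1, N8, N9, in which C1 is double-bonded to N8, N8 bears a positive formal charge and N9 a negative one. The right-hand side of each reaction is a single molecule, built around a five-membered ring of C1, N8, N9, C7 and C5. Two bonds are new there: C1-C5 and N9-C7. Each bond of the left-hand side still links its two atoms on the right-hand side, but C1-N8 drops to a single bond, and C5-C7, triple on the left, is double on the right. The formal charges on N8 and N9 are gone. The one group that differs stands on C1, itself an atom whose bonds change: the acetyl member has an acetyl group there and the hydrogen member a hydrogen, on both sides of the reaction.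

The four reaction energies are electronic energies, computed for the gas phase; either member's reaction energy is a difference between the separate, relaxed molecules of the two sides: right-hand side less left-hand side; two reaction energies within 1.0 kcal/mol of each other are too close to call; otherwise the more negative one is named as the lower; at neither level is a structure relaxed again: reactants and products stand as optimised at B3LYP-D3(BJ)/def2-SVP.

The acetyl member has a reaction energy of -51.7 kcal/mol at B3LYP-D3(BJ)/def2-SVP, the hydrogen member one of -56.7 kcal/mol: the hydrogen member is lower in reaction energy by 5.0 kcal/mol.

For the reaction energy at ωB97M-V/def2-TZVP the calculation returns -52.6 kcal/mol for the acetyl member and -57.9 kcal/mol for the hydrogen member: the hydrogen member is lower in reaction energy by 5.3 kcal/mol.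

On paper, the hydrogen member's reaction forwards and the acetyl member's backwards add up to an exchange, whose energy is the hydrogen member's reaction energy less the acetyl member's.

As the level changes, the acetyl member's reaction energy shifts by -0.9 kcal/mol, the hydrogen member's by -1.2 kcal/mol; the difference between the two changes by 0.3 kcal/mol, from -5.0 kcal/mol to -5.3 kcal/mol.

From 491 reactions of this class 566 pairs were formed and counted: 0.5 kcal/mol is the median size of a difference's change, 2.5 kcal/mol that of a reaction energy's shift; in eight pairs out of ten the change is 1.4 kcal/mol or less; of 448 pairs with a lower member at B3LYP-D3(BJ)/def2-SVP, that member is still the lower at ωB97M-V/def2-TZVP in 405, the other one in 11, and the call is too close in 32; this pair was itself counted for the class.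

For one more pair from the class, take the difference as it stands at B3LYP-D3(BJ)/def2-SVP and use that value at ωB97M-V/def2-TZVP: eight pairs out of ten stay within 1.4 kcal/mol; in 405 of the 448 ranked pairs the lower member stays the same; a difference changes by 0.5 kcal/mol in the median, a reaction energy on its own shifts by 2.5 kcal/mol: at least twice as much; the accuracy of either level is not what these counts test.

This pair: a change of 0.3 kcal/mol in the difference, within the 1.4 kcal/mol that covers eight pairs in ten; and the hydrogen member keeps the lower reaction energy from B3LYP-D3(BJ)/def2-SVP to ωB97M-V/def2-TZVP.

How often such an estimate holds was counted on some computed cases of the class; for further cases it may hold less often.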